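`C[C:9](C)=[C:3]([OH:5])/[C:1](O)=C\N`

Two methyl groups sit on C9 of the reactant `C[C:9](C)=[C:3]([OH:5])/[C:1](O)=C\N`, the hydroxyl oxygen O5 sits on C3, and C1 carries a second hydroxyl group. C9 and C3 are joined by a double bond, and C3 is joined by a single bond to C1, whose own double bond leads to a carbon bearing an amino group. The step is drawn as `C[C:9](C)=[C:3]([OH:5])/[C:1](O)=C\N>>[H]/[O+:5]=[C-:3]\[C:9](C)(C)/[C:1](O)=C\N`. The class of this step gathers steps that start from one molecule, drawn from a public data set and recomputed alike, in each of which, as here, a carbon-carbon bond forms, a carbon-carbon bond breaks, a carbon-oxygen single bond becomes a double bond and a carbon-carbon double bond becomes a single bond. The sorting looks at the changing bonds and at which of them share an atom, at nothing beyond in the molecule; the members hold up to 10 non-hydrogen atoms. The unit attached through C1, with its hydroxyl group and its amino-bearing double bond, passes from C3 to the neighbouring C9. C1-C9 forms and C3-C1 breaks in the same step. C3-C9 drops to a single bond, and C3-O5 rises to a double bond. At the saddle point C1, C3 and C9 form a three-membered ring, and O5 lies outside it. In the product `[H]/[O+:5]=[C-:3]\[C:9](C)(C)/[C:1](O)=C\N`, C9 bears four carbon neighbours: the two methyl groups, C1 and C3. C3 now has two neighbours, O5 and C9, and a formal negative charge, and O5, with its hydrogen, bears a formal positive charge. Electronic energies in the gas phase, barriers from the minimum at the reactant end of the path; both levels on geometries from B3LYP-D3(BJ)/def2-SVP. From M06-2X/def2-TZVP to ωB97M-V/def2-TZVP this step's barrier goes from 63.9 kcal/mol to 63.3 kcal/mol: by -0.6 kcal/mol. Over 73 steps of the class, computed alike, that change has a median of -1.0 kcal/mol; its middle eight tenths run from -1.7 kcal/mol to 0.0 kcal/mol: this step lies inside that span. The barrier at ωB97M-V/def2-TZVP of a next step computed alike is estimated by its barrier at M06-2X/def2-TZVP with the class's median added, give or take 1.0 kcal/mol: it held in eight of ten or more of these steps. 0.6 kcal/mol is this step's miss with nothing added, 0.4 kcal/mol its miss with the median added (63.9 kcal/mol gives 62.9 kcal/mol, against 63.3 kcal/mol at ωB97M-V/def2-TZVP); the second is within the allowance. This step is itself among the 73 steps counted.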